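Which bonds have to be made and broken in `CC(=O)[N-:9][N+:1](C)=[CH2:8].c1ccc([C:6]#[CH:3])nc1>>CC(=O)[N:9]1[N:1](C)[CH2:8][C:6](c2ccccn2)=[CH:3]1`? Two new bonds have to be made, C8-C6 and N9-C3. Alongside them, C8-N1 drops to a single bond, and C6-C3 passes from a triple bond to a double bond.

The step drawn here, read from left to right, is a 1,3-dipolar cycloaddition of an azomethine imine to an alkyne.

What stands on the left of the arrow? You have two separate molecules. The azomethine imine is a chain of three atoms, N9, N1 and C8. N9 bears the negative formal charge and an acetyl group. N1 bears the positive formal charge and a methyl group. C8 is a methylene end with two hydrogens, double-bonded to N1.

And the partner? It is an alkyne on a pyridine ring. C3 is the terminal alkyne carbon and bears one hydrogen. C6 is the inner alkyne carbon, bonded to the pyridine ring at the ring carbon beside the ring nitrogen.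

What do you find on the right? One neutral molecule, with a five-membered ring running through N9, N1, C8, C6 and C3. Both formal charges are gone on this side. Which end bonds to which? The methylene end C8 bonds to C6, the carbon bearing the pyridine ring, and N9, the nitrogen bearing the acetyl group, bonds to C3, the carbon bearing the hydrogen.

In this class two molecules become one; a reaction energy here is the product side's energy less the reactant side's, taken between the separate, relaxed molecules of the two sides; a single level serves throughout, B3LYP-D3(BJ)/def2-SVP in the gas phase, for geometries and harmonic frequencies too. For this step the calculation gives a reaction energy of -70.9 kcal/mol in electronic energy and of -66.4 kcal/mol with zero-point energy: its correction is +4.5 kcal/mol. Zero-point energy is what vibrations hold even at absolute zero; where two molecules join, part of their translation and rotation turns into new vibrations, which add to the product side's zero-point energy. Leaving the class aside and counting all 22,029 computed steps in which two molecules become one, none larger than 28 non-hydrogen atoms, the correction has a median of +4.5 kcal/mol, and four in five lie between +3.4 kcal/mol and +5.6 kcal/mol; for a similar step of a class not counted here: add 4.5 kcal/mol to its electronic reaction energy; margin 1.1 kcal/mol. That count is mostly of cycloadditions, though, and a whole class of any kind can lie outside its margin. Narrowed to this class (137 counted steps) the median correction is +4.4 kcal/mol and four in five fall between +4.0 kcal/mol and +4.7 kcal/mol; this step lies inside that range. On a further step of the class the estimate of the reaction energy with zero-point energy is its electronic reaction energy plus 4.4 kcal/mol, give or take 0.4 kcal/mol (how far that range reaches from its median); neither margin says how accurate a reaction energy is at this level: each measures the spread of the correction. For this step the coarser estimate, -66.4 kcal/mol, meets the computed value to the tenth. The class's rule on this step: -70.9 kcal/mol plus 4.4 kcal/mol gives -66.5 kcal/mol, 0.1 kcal/mol from the computed -66.4 kcal/mol, inside the class's margin of 0.4 kcal/mol; here the coarser rule comes nearer.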